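The bonds that have to break in `COC(=O)[C:7]1=[C:4](c2ccccn2)[N:5](C)[C:6](=[O:1])[C:3]1=[O:2]>>COC(=O)[C:7](/[C:4](c1ccccn1)=[N:5]/C)=[C:3]=[O:2].[C-:6]#[O+:1]` are two, N5-C6 and C6-C3, and no new bond forms between atoms that were apart.

As drawn, from left to right, this step is a loss of carbon monoxide from a pyrrole-2,3-dione to an imidoylketene.

What is the reactant? It holds a five-membered ring with four carbons and one nitrogen. Going round the ring, the atoms are C3, C6, N5, C4 and C7, and C7 is bonded back to C3. C3 and C6 are neighbours, and each carries a carbonyl oxygen: O2 on C3, O1 on C6.

What sits on the other ring atoms? N5 bears a methyl group. C4 bears a pyridine ring, attached through the pyridine carbon next to the pyridine nitrogen. C7 bears a methyl ester group. The ring's one carbon-carbon double bond is C7-C4.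

What becomes of C6? Once N5-C6 and C6-C3 are broken, the one neighbour left to C6 is O1. This pair departs as carbon monoxide, and C6-O1 rises to a triple bond.

What becomes of the other four ring atoms? They remain as an open chain running from N5 through C4 and C7 to C3. N5-C4 rises to a double bond, C7-C4 drops to a single bond, and C3-C7 rises to a double bond. N5 now has two neighbours, C4 and its methyl carbon. C4 bears the pyridine ring, the double bond to N5 and a single bond to C7. C7 bears the ester group, and C3 now has two neighbours, C7 and O2, each joined by a double bond as drawn: this is the ketene unit.

Barriers from the reactant at its lowest located minimum, in electronic energy, in the gas phase, on geometries optimised at B3LYP-D3(BJ)/def2-SVP.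

47.5 kcal/mol at B3LYP/def2-SVP, 46.7 kcal/mol at B3LYP-D3(BJ)/def2-SVP: this step's barrier moves by -0.8 kcal/mol between the two.

Among the 125 steps of its class computed alike the median move is -0.6 kcal/mol; between -1.1 kcal/mol and -0.2 kcal/mol lie eight of ten: this step lies inside that span.

The barrier at B3LYP/def2-SVP with the class's median added came within 0.5 kcal/mol of the barrier at B3LYP-D3(BJ)/def2-SVP in eight of ten or more of these steps: allow for as much on a next step of the class.

On this step itself 47.5 kcal/mol with the median added gives 46.9 kcal/mol, 0.2 kcal/mol from the 46.7 kcal/mol at B3LYP-D3(BJ)/def2-SVP: within that allowance; with nothing added the two barriers lie 0.8 kcal/mol apart; this step is itself among the 125 steps counted.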